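`COC(OC)[C:7](=[C:6]=[O:9])[C:1](C)=[O:5].C[C:10]#[CH:8]>>COC(OC)[c:7]1[c:6](=[O:9])[cH:8][c:10](C)[o:5][c:1]1C`

`CC(C)C[C:7]([C:1](C)=[O:5])=[C:6]=[O:9].C[C:10]#[CH:8]>>CC(C)C[c:7]1[c:1](C)[o:5][c:10](C)[cH:8][c:6]1=[O:9]`

Each of the two reactions drawn here, read from left to right, is a [4+2] cycloaddition of an alpha-oxoketene with an alkyne to a 4H-pyran-4-one.

The single change between the two structures is the group on C7: a dimethoxymethyl group in the dimethoxymethyl member, an isobutyl group in the isobutyl member. The dimethoxymethyl group is one carbon bearing two methoxy groups and a hydrogen; the isobutyl group is a methylene carbon joined to a carbon bearing two methyl groups. In both members C7 also carries the ketene carbon C6, double-bonded to O9, and the carbonyl carbon C1, which holds a methyl group and the oxygen O5. The partner in both members is propyne, with a methyl group on C10 and a hydrogen on the terminal carbon C8. Two bonds form, O5-C10 and C6-C8, and none of the drawn bonds breaks. C1-C7 rises to a double bond, O5-C1 drops to a single bond, C7-C6 drops to a single bond, and the C10-C8 triple bond becomes a double bond. The varied group sits on C7, next to C6, which gains the new bond to C8. Each product holds a six-membered ring of five carbons and one oxygen. In it, O5 links C1 and C10, O9 is the carbonyl oxygen on C6, and the varied group stands on C7, between C1 and C6.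

All barriers here are electronic energies from one level, B3LYP-D3(BJ)/def2-SVP; either member's barrier starts from the separated molecules; both media use one set of geometries, optimised in the gas phase; no lower barrier is named where the two lie within 1.0 kcal/mol. In the gas phase the calculation gives 13.7 kcal/mol for the dimethoxymethyl member and 15.9 kcal/mol for the isobutyl member; the gap is 2.2 kcal/mol, and the lower barrier is the dimethoxymethyl member's. The barriers in a conductor-like polarizable continuum model of acetonitrile are 15.8 kcal/mol for the dimethoxymethyl member and 17.9 kcal/mol for the isobutyl member; the gap is 2.1 kcal/mol, and the lower barrier is the dimethoxymethyl member's. Going from the gas phase to the conductor-like model of acetonitrile, the barrier of the dimethoxymethyl member moves by +2.1 kcal/mol, that of the isobutyl member by +2.0 kcal/mol; the gap, the isobutyl member's barrier less the dimethoxymethyl member's, goes from +2.2 kcal/mol to +2.1 kcal/mol: a move of 0.1 kcal/mol. With 301 pairs of 218 reactions of this class counted, a gap moves by 0.4 kcal/mol in the median where a barrier moves by 2.6 kcal/mol (sizes alone), and by 0.7 kcal/mol or less in eight pairs of ten; where the gap is called in the gas phase, in 196 pairs, the order holds in the conductor-like model of acetonitrile in 170, turns in 2 and is too close to call in 24; this pair is among those counted. As for a further pair of this class, what the gap is in the gas phase serves as the estimate in the conductor-like model of acetonitrile, and eight of ten stay within 0.7 kcal/mol of that; against a gap's 0.4 kcal/mol, a barrier's own median move is 2.6 kcal/mol: twice as much or more; how true the continuum model is lies outside these numbers. With 0.1 kcal/mol, the move of this pair's gap lies within the allowance of 0.7 kcal/mol; the order of the two holds, with the dimethoxymethyl member the lower in the gas phase as in the conductor-like model of acetonitrile.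

How often such an estimate holds was counted on some computed cases of the class; for further cases it may hold less often.

With the geometries unchanged, a better level, ωB97M-V/def2-TZVP, gives gas-phase barriers of 20.8 kcal/mol for the dimethoxymethyl member and 22.1 kcal/mol for the isobutyl member.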